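Let us put on the board what the forecaster could see, and what it could not. It had the two drawn structures, `Nc1cocn1` going to `NC1=NC2OC12`, the list of bonds that change, and the question. It had no geometry and no energy from any calculation.

We read the drawing ourselves. With labels the step is `N[c:4]1[n:1][cH:8]o[cH:6]1>>N[C:4]1=[N:1][CH:8]2O[CH:6]21`. The reactant is a five-membered ring holding one oxygen and one nitrogen, with an amino group on C4. C8 and C6 are the two carbons attached to the ring oxygen. In the product these two carbons are joined, so C8-C6 forms. That new bond makes a three-membered ring of C8, C6 and the oxygen, and it leaves a four-membered ring of C4, N1, C8 and C6 beside it. The two rings share the C8-C6 edge. As drawn, no bond of the skeleton is cut.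

Now the reasoning from the structures alone. The forecaster reasoned that the cost of the step would be the loss of the ring's delocalization plus the making of two small rings at once. It expected the amino group to stay a bystander, and it thought that this group could not ease anything at C8 or C6. The forecaster argued that a ring with oxygen in it should give up its delocalization at a smaller price than an all-carbon ring would, and that the price should still be a heavy one. From that it guessed its barrier. On the look of the saddle point, the forecaster reasoned that a product lying high above the reactant should pull the transition state toward itself. It therefore expected the new bond to be largely made there, and it guessed a C8-C6 distance closer to the product's value than to the gap across the oxygen in the reactant.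

We turn to what the calculation gives, geometry before anything else. The reacting atoms C4, N1, C8 and C6 close the four-membered ring at the saddle point, beside the ring of three that C8 and C6 make with the oxygen, and the path runs in one stage. The calculation finds C8-C6 measuring 1.90 Å at the transition state, against C8-C6 measuring 1.46 Å at the product end of the path. For the electronic side we need a convention: charges are IAO charges and bond orders are Wiberg bond orders in the IAO basis, at B3LYP-D3(BJ)/def2-SVP. At the saddle point the calculation gives a C8-C6 bond order of 0.40 at the transition state, and C8-C6 has made 33% of its change in bond order. Around the ring it shows a C4-C6 bond order of 1.06, a C4-N1 bond order of 1.39 and a C8-N1 bond order of 1.13. What happens to the charge on the two carbons being joined? The calculation puts -0.10 e on C6 at the reactant end of the path and 0.16 e on C8. At the top it has -0.28 e on C6 at the transition state and 0.37 e on C8.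

How high is the climb? One sentence of bookkeeping for us all: what follows is electronic energy at M06-2X/def2-TZVP on geometries from B3LYP-D3(BJ)/def2-SVP in the gas phase wherever nothing else is named, with each barrier counted from the minimum at the reactant end of the path. The calculation gives an 86.1 kcal/mol barrier in electronic energy above the minimum at the reactant end of the path at M06-2X/def2-TZVP//B3LYP-D3(BJ)/def2-SVP in the gas phase. For the step as a whole it gives a reaction energy of 57.7 kcal/mol in electronic energy between the minima at the two ends of the path at M06-2X/def2-TZVP//B3LYP-D3(BJ)/def2-SVP in the gas phase. We also ask how the choice of functional bears on the height, and the calculation says that on this one geometry the barrier in electronic energy above the minimum at the reactant end of the path in the gas phase comes to 88.9 kcal/mol at B3LYP-D3(BJ)/def2-SVP, 85.2 kcal/mol at ωB97M-V/def2-TZVP and 86.1 kcal/mol at M06-2X/def2-TZVP.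

We go through the guesses one at a time. On the distance between the two carbons: the blind forecast of 1.80 Å for C8-C6 at the transition state came out 0.10 Å too short, which counts as a hit. On where the saddle point lies along the path: the blind forecast that the transition state would be late does not hold: the saddle point is early. On the height: the blind forecast of 68.0 kcal/mol for the barrier in electronic energy above the minimum at the reactant end of the path at M06-2X/def2-TZVP//B3LYP-D3(BJ)/def2-SVP in the gas phase came out 18.1 kcal/mol too low.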